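Student: Where does the transition state of this step lie, and how high is it?

Tutor: Begin with the ring of atoms in which the bonds change, and with the drawing that holds them: `[CH:5]#[N+:9][NH-:8].COC[CH:2]=[C:3](C)C>>COC[C@H:2]1[NH:8][N:9]=[CH:5][C:3]1(C)C`. Five atoms make up that ring: C5, N9, N8, C2 and C3. As drawn, from left to right, this step is a 1,3-dipolar cycloaddition of a nitrile imine to an alkene.

Three of the five atoms sit in the nitrile imine. C5 carries one hydrogen and a triple bond to N9, which bears a formal plus charge. N9 is bonded to N8, which carries one hydrogen and a formal minus charge. The other two atoms sit in the alkene. C2 and C3 share a double bond; C2 carries a hydrogen and a methoxymethyl group, and C3 carries two methyl groups.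

On the right of the drawing, both formal charges are gone and a single five-membered ring stands. Two bonds must form: C5-C3 and N8-C2. C3-C2 drops to a single bond. C5 and N9 are joined by a triple bond on the left and by a double bond on the right. N8 keeps its hydrogen, and the two methyl groups stay on C3, which has four carbon neighbours in the drawn ring compound.

Two conventions come in here. Unless something else is named, barriers are counted from the complex of the two partners and given in electronic energy, in the gas phase, at B3LYP-D3(BJ)/def2-SVP. In the same way, by bond order is meant the Wiberg bond order in the IAO basis, by charge the IAO charge. The path has a single stage.

Now look at C5-C3 and N8-C2 on the climb: at 25% of the stretch of the path in which the bonds change, the electronic energy at B3LYP-D3(BJ)/def2-SVP in the gas phase is 11.9 kcal/mol above the complex of the two partners, with C5-C3 at 2.33 Å (bond order 0.22), N8-C2 at 2.48 Å (0.18).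

Where does the transition state lie? The transition state lies at 29% of the stretch of the path in which the bonds change.

How high does it stand? The calculation gives a 12.1 kcal/mol barrier at B3LYP-D3(BJ)/def2-SVP in the gas phase, in electronic energy, above the complex of the two partners. Beside it stands a 12.9 kcal/mol barrier at ωB97M-V/def2-TZVP//B3LYP-D3(BJ)/def2-SVP in the gas phase, in electronic energy, above the complex of the two partners.

How far have the two forming bonds come at that saddle point? Early or late is judged here by the bond orders: on average the two forming bonds have come 24% of their way at the transition state (early under 40%, late over 60%), which makes it early; the place on the way, in per cent of the stretch, is a second measure.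

Now return to C5-C3 and N8-C2, the two new bonds of the ring: at 96% of the stretch of the path in which the bonds change, the electronic energy at B3LYP-D3(BJ)/def2-SVP in the gas phase is 38.5 kcal/mol below the complex of the two partners, with C5-C3 at 1.56 Å (bond order 0.95), N8-C2 at 1.74 Å (0.87).

The point at 96% of that stretch is not the path's end: its energy stands 17.5 kcal/mol above the minimum at the product end of the path. The step has a reaction energy of -56.0 kcal/mol at B3LYP-D3(BJ)/def2-SVP in the gas phase, in electronic energy, between the minima at the two ends of the path.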